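Notes on this step. Bonds to make and break in `C1CC1[NH2+:8][BH3-:5].COC(=O)C[N:6]=[CH2:9]>>C1CC1[NH:8][BH2:5].COC(=O)C[NH:6][CH3:9]`: H8-N6 and H5-C9 have to form, H8-N8 and B5-H5 have to break.

The step drawn here, read from left to right, is a transfer of two hydrogens from an amine borane to an imine.

The amine borane is `[BH3-:5][NH2+:8]C1CC1`. N8 carries a three-membered carbon ring and H8, and it is bonded to B5, which carries H5 and two other hydrogens. N8 bears the formal plus charge and B5 the formal minus charge. The imine is `[CH2:9]=[N:6]CC(=O)OC`. C9 is a methylene end, doubly bonded to N6, and N6 leads through a second methylene carbon to the methyl ester group. So H8 has to travel from nitrogen to nitrogen, N8 to N6, and H5 from boron to carbon, B5 to C9. H8 and H5 start on neighbouring atoms, and they end on neighbouring atoms too. C9-N6 drops to a single bond. No bond of the ring or of the ester group forms or breaks as drawn. The two products as drawn are `BNC1CC1` and `CNCC(=O)OC`, both without formal charges.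

Now the path. Here the level is B3LYP-D3(BJ)/def2-SVP in the gas phase, energies are told in electronic energy and a barrier is measured from the complex of the two partners, save where something else is named. By bond order is meant the Wiberg bond order in the IAO basis, by charge the IAO charge.

Look at H8 and H5, with their bonds to N6, N8, C9 and B5: 1% of the way along the stretch of the path in which the bonds change, the electronic energy at B3LYP-D3(BJ)/def2-SVP in the gas phase lies 6.3 kcal/mol above the complex of the two partners; H8-N6 measures 1.73 Å (bond order 0.12), H5-C9 measures 2.14 Å (0.05), H8-N8 measures 1.04 Å (0.78), B5-H5 measures 1.24 Å (0.91).

Where does the transition state lie? The transition state is reached at 48% of the stretch of the path in which the bonds change.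

How high is the barrier? The climb comes out as a 14.9 kcal/mol barrier in electronic energy above the complex of the two partners at B3LYP-D3(BJ)/def2-SVP in the gas phase. Beside it stands a 20.3 kcal/mol barrier in electronic energy above the complex of the two partners at ωB97M-V/def2-TZVP//B3LYP-D3(BJ)/def2-SVP in the gas phase.

How far have the four bonds come at that saddle point? At the transition state the four forming and breaking bonds stand, on average, at 38% of their change in bond order; under 40% counts as early and over 60% as late, so it is early; the per cent of the stretch measures something else, the place on the way.

Do H8-N6 and H8-N8 change together, or one after the other? Along the path H8-N6 and H8-N8 change together.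

And how do the two bonds at H5 compare at the transition state? At the transition state, B5-H5 and H5-C9 are about equally far along.

What about B5-H5 against H8-N8? At the transition state, B5-H5 is further along than H8-N8.

Look again at H8 and H5: 75% of the way along the stretch of the path in which the bonds change, the electronic energy at B3LYP-D3(BJ)/def2-SVP in the gas phase lies 7.9 kcal/mol below the complex of the two partners; H8-N6 measures 1.03 Å (bond order 0.80), H5-C9 measures 1.13 Å (0.81), H8-N8 measures 1.71 Å (0.10), B5-H5 measures 1.70 Å (0.14).

The point at 75% of that stretch is not the path's end: its energy stands 20.0 kcal/mol above the minimum at the product end of the path. The calculation gives a reaction energy of -27.9 kcal/mol in electronic energy between the minima at the two ends of the path at B3LYP-D3(BJ)/def2-SVP in the gas phase.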